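`C[C:9]1=[CH:4][C@H:8](Oc2ccccc2)[O:7]1>>C[C:9](/[CH:4]=[CH:8]/Oc1ccccc1)=[O:7]`

`C[C:9]1=[CH:4][C@@H:8](c2ccncc2)[O:7]1>>C[C:9](/[CH:4]=[CH:8]/c1ccncc1)=[O:7]`

Taken from left to right as drawn, the one reaction is a four-electron ring opening of a 2H-oxete and so is the other.

The single change between the two structures is the group on C8: the phenoxy member carries a phenoxy group there, joined through its oxygen, and the 4-pyridyl member carries a 4-pyridyl ring, joined through a ring carbon. The left-hand side of each reaction is a four-membered ring of one oxygen and three carbons. Going round it: O7, C9, C4, C8, where C9 holds a methyl group and a double bond to C4, and C8 holds one hydrogen. The right-hand side of each reaction is an open chain: the methyl group on C9, the carbonyl oxygen O7 on C9, then C4, then C8, with C9 and the changed group trans across C4-C8. The bond changes are shared by both reactions. O7-C8 breaks, which opens the ring. O7-C9 rises to a double bond. C4-C8 rises to a double bond. C9-C4 drops to a single bond. On the left-hand side the changed group sits directly on C8, an end of the breaking bond. On the right-hand side it sits on C8 again, now an end of the C4-C8 double bond.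

The four reaction energies are computed at B3LYP-D3(BJ)/def2-SVP for the gas phase; reactants and products keep the structures optimised at B3LYP-D3(BJ)/def2-SVP, where their harmonic frequencies are computed as well; two reaction energies within 1.0 kcal/mol of each other are too close to call; otherwise the more negative one is named as the lower; either member's reaction energy is a difference between the reactant and the product, each at its lowest located minimum: right-hand side less left-hand side; in the free energies the temperature is 298.15 K and each molecule is an ideal gas at 1 atm.

In electronic energy the reaction energy of the phenoxy member is -27.8 kcal/mol and that of the 4-pyridyl member -30.8 kcal/mol; the 4-pyridyl member's reaction energy is the lower of the two, by 3.0 kcal/mol.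

For the reaction energy in free energy the calculation returns -29.5 kcal/mol for the phenoxy member and -31.8 kcal/mol for the 4-pyridyl member; the difference comes to 2.3 kcal/mol, and the lower value belongs to the 4-pyridyl member.

On paper, the 4-pyridyl member's reaction forwards and the phenoxy member's backwards add up to an exchange, whose energy is the 4-pyridyl member's reaction energy less the phenoxy member's.

As the kind of energy changes, the phenoxy member's reaction energy shifts by -1.7 kcal/mol, the 4-pyridyl member's by -1.0 kcal/mol: the difference goes from -3.0 kcal/mol to -2.3 kcal/mol, a change of 0.7 kcal/mol.

For this class the count runs over 368 pairs, which draw on 264 reactions: the median sizes are 1.4 kcal/mol for the shift of a reaction energy and 0.4 kcal/mol for the change of a difference; in eight pairs out of ten the change stays at 0.7 kcal/mol or less; ranking is possible in electronic energy for 303 pairs: in free energy the ranking comes out the same in 290, opposite in none, too close to call in 13; this pair is part of that count.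

For one more pair from the class, take the difference as it stands in electronic energy and use that value in free energy: eight pairs out of ten stay within 0.7 kcal/mol; the ranking is kept in 290 of 303 ranked pairs; one reaction energy alone shifts by 1.4 kcal/mol in the median, at least double the 0.4 kcal/mol of a difference; whether the harmonic treatment is right in itself, these counts do not say.

This pair's own difference changes by 0.7 kcal/mol between the two settings, within the rule's 0.7 kcal/mol; and the 4-pyridyl member keeps the lower reaction energy from electronic energy to free energy.

How often such an estimate holds was counted on some computed cases of the class; for further cases it may hold less often.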